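`CO[C:1]1=[CH:2][C:7](=O)[C@@H:8]1CC#N`

What happens to the bonds C7-C8, C7-C2, C1-C8 and C2-C1 in `CO[C:1]1=[CH:2][C:7](=O)[C@@H:8]1CC#N>>CO/[C:1]([CH:2]=[C:7]=O)=[CH:8]/CC#N`? As drawn, from left to right, this step is an electrocyclic ring opening of a cyclobutenone to a vinylketene. The reactant is a four-membered carbon ring of C1, C2, C7 and C8, with a double bond between C1 and C2 and a carbonyl group at C7. C1 carries the methoxy group through its oxygen and is bonded to C2 and to C8. C2 carries one hydrogen. C7 carries the carbonyl oxygen and is joined to C8 by a single bond. C8 is the stereocentre of the drawn reactant: it bears one hydrogen and a cyanomethyl group, a methylene linked to the cyano group. The bonds of that side chain stay as drawn, and so does the methoxy group.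

The bond that breaks is C7-C8. The ring opens there. No bond forms between atoms that were apart in the reactant, and the other three changes are changes of order between atoms already linked. C7-C2 rises to a double bond. C1-C8 rises to a double bond. C2-C1 drops to a single bond.

The product is an open chain with two new carbon-carbon double bonds. One belongs to the ketene unit, in which C7 bears its oxygen and is doubly bonded to C2, which keeps its hydrogen. The other is C1-C8, across which the methoxy group on C1 and the cyanomethyl group on C8 are drawn trans. C8 now bears one hydrogen as a doubly bonded carbon and is no stereocentre.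

Geometries from B3LYP-D3(BJ)/def2-SVP; on them electronic energies in the gas phase, barriers from the reactant at its lowest located minimum. -1.5 kcal/mol: by so much this step's barrier moves from B3LYP-D3(BJ)/def2-SVP, 27.2 kcal/mol, to B3LYP-D3(BJ)/def2-TZVP, 25.7 kcal/mol. Among the 578 steps of its class computed alike the median move is -1.3 kcal/mol; between -2.1 kcal/mol and -0.7 kcal/mol lie eight of ten: this step lies inside that span. Add the class's median to a barrier at B3LYP-D3(BJ)/def2-SVP: in eight of ten or more of these steps the sum lay within 0.8 kcal/mol of the barrier at B3LYP-D3(BJ)/def2-TZVP; on a next step of the class allow for as much. Tried on this step: 25.9 kcal/mol expected, 25.7 kcal/mol found at B3LYP-D3(BJ)/def2-TZVP: off by 0.2 kcal/mol, inside the allowance.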